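Study note, one step. Reactant end: two molecules, drawn apart, every bond as written. The whole step as drawn: `[CH:2]#[N+:4][NH-:9].COC(=O)O[CH:6]=[C:1](C)C>>COC(=O)O[C@@H:6]1[NH:9][N:4]=[CH:2][C:1]1(C)C`

The step drawn here, read from left to right, is a 1,3-dipolar cycloaddition of a nitrile imine to an alkene.

Left partner, `[CH:2]#[N+:4][NH-:9]`: a chain of three heavy atoms. C2 carries one hydrogen and a triple bond to N4, N4 has the formal plus charge, and N9 has the formal minus charge and one hydrogen. Right partner, `COC(=O)O[CH:6]=[C:1](C)C`: a double bond between C1 and C6. C1 carries two methyl groups. C6 carries one hydrogen and the oxygen of the methyl carbonate group.

Two bonds form, C2-C1 and N9-C6. So C2 ends up on the carbon with the methyl groups, and N9 on the carbon with the oxygen. Product: `COC(=O)O[C@@H:6]1[NH:9][N:4]=[CH:2][C:1]1(C)C`, a five-membered ring with no formal charges left. Reading round that ring in the drawing: C6, N9, N4, C2, C1, and back to C6. C2-N4 is drawn triple on the left and double on the right. C1-C6 drops to a single bond. N4-N9 is drawn single on both sides. The methyl carbonate group stays on C6, and both methyl groups stay on C1.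

Two things to fix for every number from here on: here the level is B3LYP-D3(BJ)/def2-SVP in the gas phase, energies are told in electronic energy and a barrier is measured from the complex of the two partners, save where something else is named, and bond orders are Wiberg bond orders in the IAO basis.

The four atoms to watch are C2, C1, N9 and C6. 3% into the stretch of the path in which the bonds change, the electronic energy at B3LYP-D3(BJ)/def2-SVP in the gas phase stands at 12.2 kcal/mol above the complex of the two partners; C2-C1 is 2.61 Å long (bond order 0.06), N9-C6 is 2.65 Å long (0.06).

Where does the transition state lie? The transition state comes at 28% of the stretch of the path in which the bonds change.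

How high does the path stand there? The calculation has a barrier of 17.1 kcal/mol in electronic energy above the complex of the two partners at B3LYP-D3(BJ)/def2-SVP in the gas phase. Beside that stands a barrier of 18.5 kcal/mol in electronic energy above the complex of the two partners at ωB97M-V/def2-TZVP//B3LYP-D3(BJ)/def2-SVP in the gas phase.

How far have the two forming bonds come at that saddle point, counted in bond order? At the transition state the two forming bonds stand, on average, at 24% of their change in bond order; under 40% counts as early and over 60% as late, so it is early; the per cent of the stretch measures something else, the place on the way. Along the path the bonds change in one stage.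

Back to C2-C1 and N9-C6 for the second point on my list. 98% into the stretch of the path in which the bonds change, the electronic energy at B3LYP-D3(BJ)/def2-SVP in the gas phase stands at 43.5 kcal/mol below the complex of the two partners; C2-C1 is 1.55 Å long (bond order 0.96), N9-C6 is 1.63 Å long (0.93). From the point at 98% of that stretch the energy has 12.2 kcal/mol yet to fall to the minimum at the product end of the path. The step comes to a reaction energy of -55.7 kcal/mol in electronic energy between the minima at the two ends of the path at B3LYP-D3(BJ)/def2-SVP in the gas phase. B3LYP-D3(BJ)/def2-SVP puts this step's reaction energy too high: on the same geometries ωB97M-V/def2-TZVP gives -64.8 kcal/mol.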